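A methyl ester group sits on one reacting carbon, and a cyano group sits on each of two further reacting carbons, in the reaction as drawn: `COC(=O)[CH:7]=[N+:1]=[N-:4].N#C[C:2]#[C:8]C#N>>COC(=O)[C@@H:7]1[N:1]=[N:4][C:8](C#N)=[C:2]1C#N`.

The step drawn here, read from left to right, is a 1,3-dipolar cycloaddition of a diazo compound to an alkyne.

Which atoms of the diazo compound take part? In `COC(=O)[CH:7]=[N+:1]=[N-:4]` the reacting part is the chain of three atoms C7, N1 and N4. C7 bears one hydrogen and the ester group, joined through its carbonyl carbon. C7 is doubly bonded to N1, which carries the formal positive charge. N1 is doubly bonded to N4, the outer nitrogen, which carries the formal negative charge and bears no substituent.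

What does the alkyne bring? In `N#C[C:2]#[C:8]C#N` C2 and C8 are joined by a triple bond, and each of these two carbons bears one cyano group. The molecule contains no hydrogen, and as drawn it is symmetric, so the labels alone tell C2 and C8 apart.

Which bonds change? Two bonds form, both between the two molecules: C7-C2 joins the ester-bearing carbon to one alkyne carbon, and N4-C8 joins the outer nitrogen to the other. C7-N1 drops to a single bond. C2-C8 drops to a double bond.

What is new in the product? `COC(=O)[C@@H:7]1[N:1]=[N:4][C:8](C#N)=[C:2]1C#N` contains a five-membered ring of C7, N1, N4, C8 and C2, and it carries no formal charges. C7 bears its hydrogen, its ester group, N1 and C2, and it is a stereocentre as drawn. C8 bears N4 and its cyano group, C2 bears C7 and its cyano group, and these two carbons are doubly bonded within the ring.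

Both barriers count from the separated molecules, at B3LYP-D3(BJ)/def2-SVP in the gas phase, with geometries and harmonic frequencies of that level; in this class two molecules meet at the saddle point. The energy that vibrations keep at absolute zero, the zero-point energy, differs between starting point and saddle point: that difference is added. A correction of +0.7 kcal/mol leads from 11.2 kcal/mol in electronic energy to 11.9 kcal/mol with zero-point energy. 227 reactions counted for the class: a median correction of +0.8 kcal/mol, four in five between +0.5 kcal/mol and +1.2 kcal/mol. A margin of 0.4 kcal/mol around the electronic barrier plus 0.8 kcal/mol took in at least four in five of these reactions: keep it for a further reaction. This reaction's own sum, 12.0 kcal/mol, misses the computed 11.9 kcal/mol by 0.1 kcal/mol: inside the margin.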